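`C[C@:1]12C[C@H](Sc3ccccc3)[C@H:5]([N:2]=[N:6]1)[N:9]=[N:7]2>>C[C:1]1=[N:6][N:2]=[CH:5][C@@H](Sc2ccccc2)C1.[N:9]#[N:7]`

`C[C@@H]1C[C@:1]2(C)[N:6]=[N:2][C@H:5]1[N:9]=[N:7]2>>C[C@@H]1C[C:1](C)=[N:6][N:2]=[CH:5]1.[N:9]#[N:7]`

Each of the two reactions drawn here, read from left to right, is a retro-Diels-Alder loss of dinitrogen from the bridged adduct of an azine and an alkene or allene.

The core stays the same in the phenylthio member and the methyl member. Each starting molecule is a cage with two bridgehead carbons, C1 and C5, joined by three bridges of two atoms each. C1 carries a methyl group in both members, and C5 carries a hydrogen. One bridge is the double-bonded nitrogen pair N2 and N6, with N2 on C5 and N6 on C1. The second is the double-bonded nitrogen pair N7 and N9, with N9 on C5 and N7 on C1. The third bridge is carbon: a methylene on C1, bonded to a ring carbon that stands on C5.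

In both reactions two bonds break, C1-N7 and N9-C5, and N7-N9 rises to a triple bond as that pair leaves as dinitrogen. In the same step C1-N6 and C5-N2 each rise to a double bond, and N2-N6 drops to a single bond.

The one change sits on the ring carbon bonded to C5: the phenylthio member has a phenyl ring joined through sulfur there, and the methyl member has a methyl group. That carbon keeps all its bonds, and it stands next to C5, a reacting atom. Each reaction gives dinitrogen and a six-membered ring with two adjacent nitrogens, the changed group still in its place.

One set of geometries, from B3LYP-D3(BJ)/def2-SVP, serves both levels; both members' barriers are counted from the reactant at its lowest located minimum; two barriers that lie 1.0 kcal/mol or less apart count as too close to call; the barriers are given in electronic energy, in the gas phase.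

At B3LYP-D3(BJ)/def2-SVP, the phenylthio member has a barrier of 8.4 kcal/mol and the methyl member one of 9.9 kcal/mol; between the two lies a gap of 1.5 kcal/mol, the phenylthio member being the lower.

The barriers at B3LYP-D3(BJ)/def2-TZVP are 7.2 kcal/mol for the phenylthio member and 8.5 kcal/mol for the methyl member; the gap is 1.3 kcal/mol, and the lower barrier is the phenylthio member's.

With the change of level the phenylthio member's barrier moves by -1.2 kcal/mol and the methyl member's by -1.4 kcal/mol; the gap between the two, counted as the methyl member's barrier less the phenylthio member's, changes from +1.5 kcal/mol to +1.3 kcal/mol, by 0.2 kcal/mol.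

For the 416 pairs counted in this class, which 385 reactions make up, 1.3 kcal/mol is the median size of a barrier's move and 0.1 kcal/mol that of a gap's; eight of ten gaps move by 0.3 kcal/mol or less; of the 71 pairs whose gap is called at B3LYP-D3(BJ)/def2-SVP, the order at B3LYP-D3(BJ)/def2-TZVP is the same in 55, the reverse in none and too close to call in 16; this pair is one of those counted.

Where a further pair of the class comes in, the gap at B3LYP-D3(BJ)/def2-SVP carries over to B3LYP-D3(BJ)/def2-TZVP as it is, within 0.3 kcal/mol in eight cases of ten; against a gap's 0.1 kcal/mol, a barrier's own median move is 1.3 kcal/mol: twice as much or more; the 0.3 kcal/mol comes from the spread of the gaps' moves and says nothing of the error of either level.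

Worked on this pair: a move of 0.2 kcal/mol, within the allowance of 0.3 kcal/mol; the pair's order holds: the phenylthio member has the lower barrier at B3LYP-D3(BJ)/def2-SVP and at B3LYP-D3(BJ)/def2-TZVP.

How often such an estimate holds was counted on some computed cases of the class; for further cases it may hold less often.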